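`Br/[CH:1]=[CH:5]/[CH:4]=[CH2:3].CO/[CH:8]=[CH:9]/C#N`

Take a look with me at what sits on the reacting atoms. In the diene, C1 carries the bromine, while C3 at the other end is a bare methylene end. In the other molecule, C8 carries the methoxy group and C9 carries the cyano group. Here is the reaction as drawn: `Br/[CH:1]=[CH:5]/[CH:4]=[CH2:3].CO/[CH:8]=[CH:9]/C#N>>CO[C@H:8]1[C@@H:1](Br)[CH:5]=[CH:4][CH2:3][C@@H:9]1C#N`. As drawn, from left to right, this step is a Diels-Alder reaction.

What must change? Two bonds form, C1-C8 and C3-C9. C4-C5 rises to a double bond, while C5-C1, C3-C4 and C9-C8 each drop to a single bond. The transition state is exo, with the cyano group as reference group, and its reacting atoms form a ring of six atoms.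

What would you expect from these structures? The forecaster reasoned that the bromine on C1 would do little to raise the reactivity of the diene. It thought that the methoxy group on C8 would partly cancel the pull of the cyano group on C9. The forecaster concluded that no strong charge-transfer stabilization should lower the barrier. The forecaster reasoned that trading two pi bonds for two single bonds should be strongly exothermic. It also expected the three adjacent ring substituents and the lost conjugation of the cyano and methoxy groups to trim that release.

The level is ωB97M-V/def2-TZVP//B3LYP-D3(BJ)/def2-SVP in the gas phase, the energies are given in electronic energy and a barrier is counted from the separated molecules, unless something else is named. How high is the climb? The calculation finds a barrier of 22.5 kcal/mol at ωB97M-V/def2-TZVP//B3LYP-D3(BJ)/def2-SVP in the gas phase, in electronic energy, above the separated molecules. The blind forecast of 23.0 kcal/mol for the barrier in electronic energy above the separated molecules at ωB97M-V/def2-TZVP//B3LYP-D3(BJ)/def2-SVP in the gas phase proved 0.5 kcal/mol too high, which counts as a hit.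

But which barrier do you quote? Walk through the kinds of energy, and you first meet a barrier of 23.8 kcal/mol at ωB97M-V/def2-TZVP//B3LYP-D3(BJ)/def2-SVP in the gas phase, in electronic energy with zero-point energy, above the separated molecules. Next you reach a barrier of 23.0 kcal/mol at ωB97M-V/def2-TZVP//B3LYP-D3(BJ)/def2-SVP in the gas phase, in enthalpy, above the separated molecules. Your following stop is a barrier of 37.1 kcal/mol at ωB97M-V/def2-TZVP//B3LYP-D3(BJ)/def2-SVP in the gas phase, in free energy (harmonic, 1 atm), above the separated molecules.

What does the treatment of low modes after Grimme do? It gives each vibration an entropy between that of a harmonic oscillator and that of a free rotor, closer to the rotor the softer the vibration. With that treatment you get a barrier of 37.7 kcal/mol at ωB97M-V/def2-TZVP//B3LYP-D3(BJ)/def2-SVP in the gas phase, in free energy (low modes after Grimme, 1 atm), above the separated molecules. Changing the standard state brings a barrier of 35.8 kcal/mol at ωB97M-V/def2-TZVP//B3LYP-D3(BJ)/def2-SVP in the gas phase, in free energy (low modes after Grimme, 1 M), above the separated molecules.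

Now hold the structures still and change the method. Keeping the structures of the saddle point and of the minima on both sides as B3LYP-D3(BJ)/def2-SVP gave them, the barrier in electronic energy above the separated molecules in the gas phase is 16.8 kcal/mol at B3LYP-D3(BJ)/def2-SVP, 28.2 kcal/mol at B3LYP/6-31G(d), 20.4 kcal/mol at B3LYP-D3(BJ)/def2-TZVP, 17.7 kcal/mol at PBE0-D3(BJ)/def2-TZVP and 22.5 kcal/mol at ωB97M-V/def2-TZVP.

Last comes the medium. Going from the gas phase to a conductor-like polarizable continuum model of acetonitrile at B3LYP-D3(BJ)/def2-SVP, in electronic energy, raises the barrier, counted from the separated molecules, by 2.0 kcal/mol, and going from the gas phase to a conductor-like polarizable continuum model of toluene at B3LYP-D3(BJ)/def2-SVP, in electronic energy, raises the barrier, counted from the separated molecules, by 1.1 kcal/mol.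

Where does the step lead? The path ends with a reaction energy of -38.8 kcal/mol at ωB97M-V/def2-TZVP//B3LYP-D3(BJ)/def2-SVP in the gas phase, in electronic energy, between the minima at the two ends of the path. The blind forecast of -32.0 kcal/mol for the reaction energy in electronic energy between the separate, relaxed molecules of the two sides at ωB97M-V/def2-TZVP//B3LYP-D3(BJ)/def2-SVP in the gas phase proved 9.8 kcal/mol too high.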